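The problem as it is set: the reactant `C/[C:8](=[N:4]/[O:5]O)[C:9](N)=O` falls apart into `C[C:8]#[N:4]` and `N[C:9](=O)[O:5]O`, written in full as `C/[C:8](=[N:4]/[O:5]O)[C:9](N)=O>>C[C:8]#[N:4].N[C:9](=O)[O:5]O`. How high is the barrier above the reactant, and what are the lengths of C9-O5, C9-C8 and O5-N4 at the transition state? The answer is wanted in the following convention. The RGD1 data set gives the saddle point and the energies: electronic energies at B3LYP-D3/TZVP in the gas phase, each side as the set optimised it, each molecule on its own. Ours, on the set's geometries, are the bond orders (Wiberg, IAO basis) and the IAO charges, at B3LYP-D3(BJ)/def2-SVP. The set assigned the saddle point to this reaction with a trained classifier, and it reports no path followed from it at a DFT level.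

What has to be known at the beginning? Only what the drawn structures show. C9-O5 forms. C9-C8 breaks, and O5-N4 breaks. The carbon-nitrogen double bond of the reactant is drawn as the triple bond of a nitrile in the product. The reacting atoms C8, N4, O5 and C9 make up a ring of four atoms at the transition state.

What would one expect for the height? The forecaster reasoned that a four-membered arrangement should be costly. It reasoned that the weak nitrogen-oxygen bond, weakened again by the second oxygen, should pull the barrier down. The forecaster thought that a product side with a nitrile and a strong carbon-oxygen bond should help as well. The forecaster judged the acyl carbon a good migrating group, because its carbonyl could accept the oxygen lone pair.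

What would one expect for the lengths? The forecaster expected O5-N4 to be markedly stretched, because it thought this weak bond would give way readily. It expected the new contact from C9 to O5 to be still long.

How high is the climb, then? The calculation gives a barrier above the reactant that comes to 46.3 kcal/mol. The blind forecast of 50.0 kcal/mol for the barrier came out 3.7 kcal/mol too high.

What lies on the other side? The two products stand at a reaction energy of -31.2 kcal/mol. For the way back the data set has a reverse barrier of 77.5 kcal/mol above the separate products.

How long are the three bonds of the ring? The optimised saddle point has lengths of 1.80 Å for C9-O5 and 1.76 Å for C9-C8 and 2.04 Å for O5-N4 at the transition state. On the new bond: the forecast of 1.90 Å for C9-O5 came out 0.10 Å too long, which counts as a hit. The forecast of 1.95 Å for O5-N4 came out 0.09 Å too short, which counts as a hit.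

How far has each bond come in bond order? The shares say that O5-N4 has made 63% of its change in bond order, and C9-C8 has made 40% of its change in bond order. For the new bond, C9-O5 has made 47% of its change in bond order.

In short: a barrier of 46.3 kcal/mol above the reactant at B3LYP-D3/TZVP; C9-O5 at 1.80 Å and C9-C8 at 1.76 Å and O5-N4 at 2.04 Å at the transition state.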